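`C[C:4](=[CH2:8])[N-:2][N+:7]#[C:5]c1ccccc1>>C[C:4]1=[N:2][N:7]=[C:5](c2ccccc2)[CH2:8]1`

`c1ccc([C:5]#[N+:7][N-:2][C:4](c2cccnc2)=[CH2:8])cc1>>c1ccc([C:5]2=[N:7][N:2]=[C:4](c3cccnc3)[CH2:8]2)cc1`

The pair shown is made of two reactions of a single class: from left to right as drawn, a 1,5-electrocyclisation of an N-vinyl nitrile imine each time.

The methyl member and the 3-pyridyl member have the same five-atom chain on the left-hand side, running C5, N7, N2, C4, C8, with a phenyl group on C5 and a methylene end at C8. As drawn there, C5-N7 is a triple bond, C4-C8 is a double bond, and N2-C4 is a single bond; N7 carries a positive formal charge and N2 a negative one. The right-hand side of each reaction is a five-membered ring of C4, N2, N7, C5 and C8, with no formal charges. The new bond is C5-C8, which forms between the carbon that bears the phenyl group and the methylene end. No connection between two atoms is gone; the changes elsewhere are changes of bond multiplicity. C4-C8 drops to a single bond, N2-C4 rises to a double bond, and C5-N7 is a double bond on the right-hand side.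

The one group that is changed stands on C4: a methyl group in the methyl member, a 3-pyridyl group in the 3-pyridyl member, attached through a ring carbon that is separated from the ring nitrogen by one further ring carbon. On both sides this group sits directly on C4, an atom whose bonds change, and C4 is next to C8, one end of the new bond.

Both reaction energies are defined alike: the difference between the reactant and the product, each at its lowest located minimum, with the left-hand side subtracted; the same structures, optimised at B3LYP-D3(BJ)/def2-SVP, are used for both kinds of energy, and the harmonic frequencies come from that level; lower means more negative or less positive, and a lower member is named only where the two differ by more than 1.0 kcal/mol; only the kind of energy changes; level and medium stay B3LYP-D3(BJ)/def2-SVP and the gas phase; in the free energies the temperature is 298.15 K and each molecule is an ideal gas at 1 atm. In electronic energy, -40.3 kcal/mol is computed as the reaction energy of the methyl member, -41.9 kcal/mol as that of the 3-pyridyl member: the 3-pyridyl member is lower in reaction energy by 1.6 kcal/mol. For the reaction energy in free energy the calculation returns -36.7 kcal/mol for the methyl member and -38.0 kcal/mol for the 3-pyridyl member: a difference of 1.3 kcal/mol, and the 3-pyridyl member lies lower. The difference, the 3-pyridyl member's reaction energy less the methyl member's, is what a formal exchange would cost or give: the 3-pyridyl member's reaction forwards together with the methyl member's backwards. The shifts from electronic energy to free energy are +3.6 kcal/mol (the methyl member) and +3.9 kcal/mol (the 3-pyridyl member); that takes the difference from -1.6 kcal/mol to -1.3 kcal/mol: a change of 0.3 kcal/mol. Within the class (86 counted pairs from 59 reactions), one reaction energy shifts by 3.6 kcal/mol and a pair's difference by 0.3 kcal/mol (median sizes); in eight pairs out of ten the difference changes by 0.7 kcal/mol at most; of 54 pairs with a lower member in electronic energy, that member is still the lower in free energy in 49, the other one in none, and the call is too close in 5; that count includes this pair. For a pair of the class that was not counted, estimate the difference in free energy by the one in electronic energy; eight times out of ten the two lie within 0.7 kcal/mol; in 49 of the 54 ranked pairs the lower member stays the same; the 0.3 kcal/mol of a difference compares with 3.6 kcal/mol for a reaction energy on its own: at least double; agreement between the two settings is counted; the accuracy of the harmonic treatment is a separate matter. This pair's own difference changes by 0.3 kcal/mol between the two settings, within the rule's 0.7 kcal/mol; the 3-pyridyl member stays the lower member, in electronic energy and in free energy.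

How often such an estimate holds was counted on some computed cases of the class; for further cases it may hold less often.

The electronic reaction energies are better taken from ωB97M-V/def2-TZVP, which on the same geometries gives -51.4 kcal/mol for the methyl member and -52.4 kcal/mol for the 3-pyridyl member.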